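`Clc1ccc([C:7]#[N+:8][S-:5])cc1.C[C:6](C)=[CH2:4]>>C[C:6]1(C)[S:5][N:8]=[C:7](c2ccc(Cl)cc2)[CH2:4]1`

`Clc1ccc([C:7]#[N+:8][S-:5])cc1.C[C:6](C=O)=[CH2:4]>>C[C@@:6]1(C=O)[S:5][N:8]=[C:7](c2ccc(Cl)cc2)[CH2:4]1`

The two reactions shown share their class: either one, taken from left to right as drawn, is a 1,3-dipolar cycloaddition of a nitrile sulfide to an alkene.

Same in both members: the left-hand side holds the nitrile sulfide `[S-:5][N+:8]#[C:7]c1ccc(Cl)cc1`, a C7-N8-S5 chain with a para-chlorophenyl group on C7, a formal plus on N8 and a formal minus on S5. Next to it stands one alkene, with a methylene end C4 double-bonded to C6, and C6 carries at least one methyl group in either case. The methyl member's alkene is `C=C(C)C`; the formyl member's is `C=C(C)C=O`.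

The right-hand side of each is a single molecule with a five-membered ring: `C[C:6]1(C)[CH2:4][C:7](c2ccc(Cl)cc2)=[N:8][S:5]1` for the methyl member, `C[C@:6]1(C=O)[CH2:4][C:7](c2ccc(Cl)cc2)=[N:8][S:5]1` for the formyl member. Read round, the ring runs S5, N8, C7, C4, C6.

Two bonds are new on the right, for both members: C7-C4 and S5-C6. C4-C6 drops to a single bond. C7-N8, drawn triple on the left, is drawn double on the right. The formal charges on N8 and S5 are gone.

The one changed group sits on C6, which is itself an atom whose bonds change: a methyl group in the methyl member, a formyl group in the formyl member. On the left C6 is an alkene carbon; on the right it is the ring carbon bonded to S5 and C4. The methyl member's C6 ends up with two methyl groups, and the formyl member's C6 is drawn as a stereocentre.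

A difference of 1.0 kcal/mol or less is too close to call; above that, the lower reaction energy is the more negative or less positive one; the four reaction energies are computed at B3LYP-D3(BJ)/def2-SVP for the gas phase; one definition serves both members: right-hand side less left-hand side, taken between the separate, relaxed molecules of the two sides; structures are not part of the comparison: reactants and products are those of B3LYP-D3(BJ)/def2-SVP, and so are the harmonic frequencies; in the free energies the temperature is 298.15 K and each molecule is an ideal gas at 1 atm; where two molecules become one, the free motion of two is traded for vibration in one, and the entropy so lost puts the reaction energy in free energy above the electronic one.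

The reaction energies in electronic energy are -44.3 kcal/mol (the methyl member) and -41.7 kcal/mol (the formyl member): a difference of 2.6 kcal/mol, and the methyl member lies lower.

Taken in free energy, the reaction energy is -27.2 kcal/mol in the methyl member's case and -24.9 kcal/mol in the formyl member's: the methyl member is lower in reaction energy by 2.3 kcal/mol.

Run the formyl member's reaction forwards and the methyl member's backwards, on paper: the energy of that exchange is the formyl member's reaction energy less the methyl member's.

From electronic energy to free energy, +17.1 kcal/mol is the shift of the methyl member's reaction energy and +16.8 kcal/mol that of the formyl member's; the difference was +2.6 kcal/mol and becomes +2.3 kcal/mol: a change of 0.3 kcal/mol.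

For this class the count runs over 1,131 pairs, which draw on 621 reactions: signs aside, the median is 17.4 kcal/mol for a reaction energy's shift and 0.7 kcal/mol for a difference's change, and 1.4 kcal/mol bounds the change in eight pairs out of ten; 879 pairs can be ranked in electronic energy, and in free energy the ranking is unchanged in 802, reversed in none and lost, as too close, in 77; this pair was itself counted.

Given a further pair from this class, estimate the difference in free energy by the one in electronic energy; eight times out of ten the two lie within 1.4 kcal/mol; in 802 of the 879 ranked pairs the lower member stays the same; single reaction energies are shifted at least twice as much, 17.4 kcal/mol against 0.7 kcal/mol in the median; the counts compare one setting with the other and give no verdict on the harmonic treatment.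

For this pair the rule is off by 0.3 kcal/mol, a miss within the 1.4 kcal/mol that covers eight pairs in ten; in electronic energy as in free energy, the lower reaction energy belongs to the methyl member.

How often such an estimate holds was counted on some computed cases of the class; for further cases it may hold less often.

With the geometries unchanged, a better level, ωB97M-V/def2-TZVP, gives electronic reaction energies of -51.9 kcal/mol for the methyl member and -49.7 kcal/mol for the formyl member.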